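Question: for the ring closure `CC(=O)[N-:5][N+:7](C)=[CH2:9].C[C:8]#[C:3]C(F)(F)F>>CC(=O)[N:5]1[N:7](C)[CH2:9][C:3](C(F)(F)F)=[C:8]1C`, name the bonds that change and follow the reaction along its computed path from the reactant end to the product end.

Two bonds have to be made. C9-C3 forms and N5-C8 forms. No bond is given up entirely. C9-N7, drawn as a double bond in the reactant, drops to a single bond, and the triple bond C3-C8 of the alkyne is drawn as a double bond in the product.

The atoms are placed as follows. The three-atom partner is `CC(=O)[N-:5][N+:7](C)=[CH2:9]`. Its methylene end is C9, its middle atom N7 bears a methyl group and the formal positive charge, and N5 bears the acetyl group and the formal negative charge. The alkyne is `C[C:8]#[C:3]C(F)(F)F`, in which C3 bears the trifluoromethyl group and C8 bears a methyl group. C9 is joined to N7 and N7 to N5, while C3 is joined to C8, so the two new bonds close a five-membered ring. The product is `CC(=O)[N:5]1[N:7](C)[CH2:9][C:3](C(F)(F)F)=[C:8]1C`, with neither formal charge left in the drawing.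

Four things are open. Does the path pass through an intermediate? Where on the path does the transition state lie? How high is it? How do the two new bonds stand at the points along the way?

Two conventions come in here. For the energies, what follows is electronic energy at B3LYP-D3(BJ)/def2-SVP in the gas phase wherever nothing else is named, with each barrier counted from the complex of the two partners. For the bonds, by bond order is meant the Wiberg bond order in the IAO basis, by charge the IAO charge.

On the matter of an intermediate, the path runs in one stage.

The walk begins near the reactant end, and the things to look at are the two gaps that have to close, from the methylene carbon to the alkyne carbon with the trifluoromethyl group and from the acylated nitrogen to the alkyne carbon with the methyl group. In the calculation, at 25% of the stretch of the path in which the bonds change the electronic energy at B3LYP-D3(BJ)/def2-SVP in the gas phase is 8.7 kcal/mol above the complex of the two partners, with C9-C3 at 2.36 Å (bond order 0.18), N5-C8 at 2.49 Å (0.15).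

Next comes the top of the profile. As for its place, the transition state comes at 33% of the stretch of the path in which the bonds change, and judged by how far the bond changes have come, the transition state is early. Its height comes out as a barrier of 9.3 kcal/mol in electronic energy above the complex of the two partners at B3LYP-D3(BJ)/def2-SVP in the gas phase. A single-point energy on the same geometry gives a barrier of 12.4 kcal/mol in electronic energy above the complex of the two partners at ωB97M-V/def2-TZVP//B3LYP-D3(BJ)/def2-SVP in the gas phase.

Past the top, the thing to follow is how each new bond moves through its own change. For the carbon-carbon bond, C9-C3 reaches half of its change at 46% of the stretch of the path in which the bonds change. For the nitrogen-carbon bond, N5-C8 reaches half of its change at 63% of that stretch.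

What remains is the product end. There the same two distances are read once again, now as bonds of the closed ring, beside the energy of the system. The computed path shows that at 97% of the stretch of the path in which the bonds change the electronic energy at B3LYP-D3(BJ)/def2-SVP in the gas phase is 36.1 kcal/mol below the complex of the two partners, with C9-C3 at 1.53 Å (bond order 0.96), N5-C8 at 1.56 Å (0.98).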